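`O=[S@:1]1[O:5][CH2:9][CH:6]=[CH:2][C@@H:7]1c1ccccn1>>O=[S:1]=[O:5].c1ccc(/[CH:7]=[CH:2]/[CH:6]=[CH2:9])nc1`

`CC(=O)c1ccc([C@H:7]2[CH:2]=[CH:6][CH2:9][O:5][S@@:1]2=O)cc1>>CC(=O)c1ccc(/[CH:7]=[CH:2]/[CH:6]=[CH2:9])cc1.O=[S:1]=[O:5]`

As drawn, from left to right, either reaction is a retro-hetero-Diels-Alder loss of sulfur dioxide from a sultine to a diene.

The ring is the same in both reactions: six atoms run S1, O5, C9, C6, C2, C7 and back to S1. S1 carries another oxygen, doubly bonded, outside the ring, and O5 links S1 to the methylene carbon C9. C6 and C2 share the ring's double bond, and C7 is a saturated ring carbon bearing one hydrogen. In the 2-pyridyl member and the 4-acetylphenyl member alike, two bonds break, C7-S1 and C9-O5, and none forms between atoms that were apart. In the same step C7-C2 rises to a double bond, C6-C9 rises to a double bond, C2-C6 drops to a single bond and O5-S1 rises to a double bond. The one group that is changed sits on C7, an atom of the breaking C7-S1 bond, and stays on that atom in the product. In the 2-pyridyl member, C7 carries a pyridine ring through the carbon next to the ring nitrogen. In the 4-acetylphenyl member, C7 carries a benzene ring with an acetyl group at the para position. The products are sulfur dioxide, the same in both, and a diene whose chain runs from the methylene end C9 through C6 and C2 to C7, with the group still on C7 and the C7-C2 double bond drawn trans.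

Two barriers that lie 1.0 kcal/mol or less apart count as too close to call; both members' barriers are counted from the reactant at its lowest located minimum; the level B3LYP-D3(BJ)/def2-SVP and the gas phase apply to every barrier here; both kinds of energy are computed on one set of geometries, optimised at B3LYP-D3(BJ)/def2-SVP, with the harmonic frequencies from there; 298.15 K and 1 atm, ideal gas, are the conditions of the free energies.

The 2-pyridyl member's barrier stands at 16.0 kcal/mol and the 4-acetylphenyl member's at 17.3 kcal/mol in electronic energy: the 2-pyridyl member has the lower barrier, by 1.3 kcal/mol.

In free energy one finds a barrier of 14.3 kcal/mol for the 2-pyridyl member and of 15.3 kcal/mol for the 4-acetylphenyl member; at 1.0 kcal/mol apart the two are too close to call.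

From electronic energy to free energy the 2-pyridyl member's barrier moves by -1.7 kcal/mol and the 4-acetylphenyl member's by -2.0 kcal/mol; with its sign, as the 4-acetylphenyl member's barrier less the 2-pyridyl member's, the gap reads +1.3 kcal/mol and then +1.0 kcal/mol: a move of 0.3 kcal/mol.

Taking the counted pairs of the class together, 289 pairs of 249 reactions, the sizes of the moves have these medians: 1.9 kcal/mol for a barrier, 0.3 kcal/mol for a gap; for eight of ten gaps the move is 0.6 kcal/mol or less; among the 148 pairs with a called gap in electronic energy the order is the same in free energy for 138, the other way round for none and too close to call for 10; this pair is one of those counted.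

With a further pair of the class in view, carry the gap over from electronic energy to free energy unchanged and allow 0.6 kcal/mol, which covers eight cases of ten; a single barrier is another matter: its median move, 1.9 kcal/mol, is at least twice the gap's, 0.3 kcal/mol; the 0.6 kcal/mol comes from the spread of the gaps' moves and says nothing of the error of the harmonic treatment.

This pair's own move of the gap, 0.3 kcal/mol, lies within the 0.6 kcal/mol that covers eight cases of ten; the 2-pyridyl member has the lower barrier in electronic energy; in free energy the two are too close to call.

How often such an estimate holds was counted on some computed cases of the class; for further cases it may hold less often.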